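`C[C:8](=[CH2:2])[CH-:4][N+:5](c1cccc(C#N)c1)=[CH2:9]`

A: The bond to make is C9-C2, and as drawn no bond breaks outright: `C[C:8](=[CH2:2])[CH-:4][N+:5](c1cccc(C#N)c1)=[CH2:9]>>C[C:8]1=[CH:4][N:5](c2cccc(C#N)c2)[CH2:9][CH2:2]1`. The methylene end C9 is bonded to N5, the methylene end C2 is bonded to C8, and these two termini meet.

B: And the bonds that change only in the drawing?

A: N5-C9 drops to a single bond and C8-C2 drops to a single bond, while C4-C8 rises to a double bond.

B: Does C4 take part in the new bond?

A: C4 is joined to C8 and to N5 on both sides of the arrow, and it stays out of the new bond.

B: Formal charges as drawn?

A: The reactant carries a formal minus on C4 and a formal plus on N5. The product carries no formal charges. The methyl group stays on C8, and the aryl ring with its cyano group stays on N5.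

B: What ring results?

A: A five-membered ring with one nitrogen in it, and the double bond of the product lies inside that ring.

B: Give the step its name.

A: As drawn, from left to right, this step is a 1,5-electrocyclisation of a C-vinyl azomethine ylide.

B: Then the open questions. How high is the barrier? How far does that number move with the method, on unchanged geometries? And where does the path end?

A: For the energies, the level is ωB97M-V/def2-TZVP//B3LYP-D3(BJ)/def2-SVP in the gas phase and the energies are given in electronic energy, unless something else is named; a barrier is counted from the reactant at its lowest located minimum.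

B: So how high?

A: The calculation gives a 7.9 kcal/mol barrier in electronic energy above the reactant at its lowest located minimum at ωB97M-V/def2-TZVP//B3LYP-D3(BJ)/def2-SVP in the gas phase.

B: Keep the geometries and swap the method: what comes out?

A: On the geometries optimised at B3LYP-D3(BJ)/def2-SVP, the saddle point's and those of the minima on both sides, the barrier in electronic energy above the reactant at its lowest located minimum in the gas phase comes to 7.7 kcal/mol at B3LYP-D3(BJ)/def2-SVP, 7.3 kcal/mol at B3LYP/6-31G(d), 8.8 kcal/mol at M06-2X/def2-TZVP, 7.7 kcal/mol at ωB97X-D/def2-SVP and 7.9 kcal/mol at ωB97M-V/def2-TZVP.

B: Take the shifts one at a time, starting with the smaller basis of the older functional.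

A: In electronic energy in the gas phase, the change from B3LYP-D3(BJ)/def2-SVP to B3LYP/6-31G(d)//B3LYP-D3(BJ)/def2-SVP moves the barrier, counted from the reactant at its lowest located minimum, by 0.4 kcal/mol, which counts as about the same (this shift includes the effect of dropping the dispersion correction).

B: Next?

A: In electronic energy in the gas phase, the change from B3LYP-D3(BJ)/def2-SVP to M06-2X/def2-TZVP//B3LYP-D3(BJ)/def2-SVP raises the barrier, counted from the reactant at its lowest located minimum, by 1.1 kcal/mol.

B: And the remaining one?

A: In electronic energy in the gas phase, the change from B3LYP-D3(BJ)/def2-SVP to ωB97X-D/def2-SVP//B3LYP-D3(BJ)/def2-SVP moves the barrier, counted from the reactant at its lowest located minimum, by 0.0 kcal/mol, which counts as about the same.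

B: Where does the step lead?

A: The step has a -47.9 kcal/mol reaction energy in electronic energy between the minima at the two ends of the path at B3LYP-D3(BJ)/def2-SVP in the gas phase. The calculation also has a -51.7 kcal/mol reaction energy in electronic energy between the minima at the two ends of the path at ωB97M-V/def2-TZVP//B3LYP-D3(BJ)/def2-SVP in the gas phase.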